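The forecaster could see the drawn structures and which bonds change, and it could see the level and the medium; it could see no number from the calculation. The reaction as drawn is `CCC(=O)[N-:5][N+:3](C)=[CH2:4].C[Se][CH:2]=[CH2:6]>>CCC(=O)[N:5]1[N:3](C)[CH2:4][C@H:2]([Se]C)[CH2:6]1`. The step drawn here, read from left to right, is a 1,3-dipolar cycloaddition of an azomethine imine to an alkene. Partner A is `[CH2:4]=[N+:3](C)[N-:5]C(=O)CC`, which bears N3, C4 and N5, and partner B is `[CH2:6]=[CH:2][Se]C`, which bears C2 and C6.

Reading the drawing, C4 is the methylene end of the double bond to N3, which carries a methyl group and the formal positive charge. N5 carries the formal negative charge and the acyl group. On the other molecule, C2 carries the methylseleno group and C6 is the terminal methylene. C4-C2 and N5-C6 form, C4-N3 drops to a single bond and C2-C6 drops to a single bond. The product is a five-membered ring with two neighbouring nitrogens.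

The forecaster reasoned that the acyl group on N5 would spread out the negative charge. It thought that selenium would be a soft and modest donor. It concluded that the frontier orbital match should be moderate. The barrier was expected to sit somewhat under that of an unactivated alkene. On the shape of the saddle point, the forecaster reasoned that C4-C2 should be the more advanced bond because the carbon end of the dipole would be the more reactive electrophilic site. It thought that selenium would also stabilise developing character at C2. N5-C6 was expected to stay long. The forecaster expected an early transition state with both bonds well over their final lengths, since the step should be exothermic in forming two sigma bonds from pi bonds.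

Now to the structure itself. The calculation locates the saddle point with a single imaginary frequency of 316i cm-1. The carbon-carbon contact there has a C4-C2 distance of 2.30 Å at the transition state. The forecast of 2.20 Å for C4-C2 is 0.10 Å shorter than the calculated value and counts as a hit. The carbon-nitrogen contact has an N5-C6 distance of 2.20 Å. The forecast of 2.55 Å for N5-C6 is 0.35 Å longer than the calculated value. The finished ring has a C4-C2 distance of 1.54 Å at the product end of the path and an N5-C6 distance of 1.47 Å.

Distances alone leave open how much bonding is present at the saddle point, and bond orders speak to that. By bond order is meant the Wiberg bond order in the IAO basis, by charge the IAO charge, at B3LYP-D3(BJ)/def2-SVP. The new links stand at a bond order of 0.32 for C4-C2 at the transition state and a bond order of 0.32 for N5-C6. The guess that C4-C2 would be the more advanced bond does not hold: it is the longer contact, and the bond orders are equal. The two drawn double bonds stand at a bond order of 1.43 for C4-N3 and a bond order of 1.58 for C2-C6. The two forming bonds have made 31% of their change in bond order on average. The blind forecast that the transition state would be early holds: the saddle point is early. Along the path the bonds change in one stage.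

What remains is the energy, starting with the price of bending both partners into this shape. The setting, unless another is named: electronic energy, ωB97M-V/def2-TZVP//B3LYP-D3(BJ)/def2-SVP, the gas phase, with a barrier measured from the complex of the two partners. The 12.9 kcal/mol of electronic energy to distort partner A, the 9.6 kcal/mol of electronic energy to distort partner B and the electronic interaction energy of -16.7 kcal/mol between them add up to the barrier of 5.8 kcal/mol in electronic energy above the separated molecules at B3LYP-D3(BJ)/def2-SVP in the gas phase. Over the whole path, the ring closure comes with a -43.6 kcal/mol reaction energy between the minima at the two ends of the path, in electronic energy at ωB97M-V/def2-TZVP//B3LYP-D3(BJ)/def2-SVP in the gas phase. For the step itself, the calculation arrives at a barrier that comes to 10.5 kcal/mol above the complex of the two partners, in electronic energy at ωB97M-V/def2-TZVP//B3LYP-D3(BJ)/def2-SVP in the gas phase. The blind forecast of 14.0 kcal/mol for the barrier in electronic energy above the complex of the two partners at ωB97M-V/def2-TZVP//B3LYP-D3(BJ)/def2-SVP in the gas phase lies 3.5 kcal/mol over the calculated value.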